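Bonds to make and break, read off `C[N-:7][N+:2]#[C:1]C(F)(F)F.C[C:8](c1cccs1)=[O:3]>>C[N:7]1[N:2]=[C:1](C(F)(F)F)[O:3][C@@:8]1(C)c1cccs1`: C1-O3 and N7-C8 are the two that form, and no bond is drawn as breaking. The step drawn here, read from left to right, is a 1,3-dipolar cycloaddition of a nitrile imine to a carbonyl group. Take the nitrile imine, `C[N-:7][N+:2]#[C:1]C(F)(F)F`: N7 carries a methyl group and the formal negative charge, N2 carries the formal positive charge, and N2 is triple-bonded to C1, which bears the trifluoromethyl group. The other molecule, `C[C:8](c1cccs1)=[O:3]`, is a ketone: O3 is double-bonded to C8, and C8 bears a methyl group and a thiophene ring, joined through the ring carbon next to sulfur. Note the pairing: the carbon with the trifluoromethyl group ends up on the oxygen, and the nitrogen with the methyl group ends up on the carbonyl carbon. C1-N2 drops to a double bond, and O3-C8 drops to a single bond. The product, `C[N:7]1[N:2]=[C:1](C(F)(F)F)[O:3][C@@:8]1(C)c1cccs1`, is a ring of five atoms, N7, N2, C1, O3 and C8 in that order, with no formal charges. N7 is now a neutral ring nitrogen with three single bonds, to its methyl group, N2 and C8. C8 carries four different groups, N7, O3, the methyl group and the thiophene ring, and it is drawn with one configuration. No structure was relaxed in a solvent model: each such model acts on the gas-phase geometries as they are; every barrier here is an electronic energy at B3LYP-D3(BJ)/def2-SVP; the zero of every barrier is the separated molecules. The barrier of this step is 4.5 kcal/mol in the gas phase, 6.6 kcal/mol in a conductor-like polarizable continuum model of toluene, a shift of +2.1 kcal/mol with the change of medium. Among the steps counted for the class, 54 in all, eight of ten shifts lie from +1.0 kcal/mol to +2.1 kcal/mol, around a median of +1.6 kcal/mol; this step, itself counted, lies at the upper edge of that span. If a further step of this class is in question, the class's rule gives that step's barrier in the conductor-like model of toluene as the one in the gas phase plus 1.6 kcal/mol; the margin on that is 0.6 kcal/mol (so far does the span reach from its median); the margin is as wide as the shift scatters in the class and says nothing of a model's accuracy. This step's barrier by the rule is 4.5 kcal/mol plus 1.6 kcal/mol, which is 6.1 kcal/mol, and the calculation in the conductor-like model of toluene has 6.6 kcal/mol; the gap, 0.5 kcal/mol, lies inside the margin; with nothing added the gap would be 2.1 kcal/mol.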